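The structures as drawn put an aryl group on one reacting carbon and a carbonyl oxygen on the other: `O=[N+]([O-])c1cccc(-c2ccc(-[c:3]3[o:6][c:9](=O)[s:5][n:2]3)cc2)c1>>O=[C:9]=[O:6].O=[N+]([O-])c1cccc(-c2ccc([C:3]#[N+:2][S-:5])cc2)c1`. As drawn, from left to right, this step is a loss of carbon dioxide from a 1,3,4-oxathiazol-2-one to a nitrile sulfide.

The reactant is one molecule built on a five-membered heterocycle that holds one oxygen, one sulfur, one nitrogen and two carbons. Its ring runs from C3 through O6, C9, S5 and N2 and back to C3. C3 bears a para-disubstituted benzene ring, whose other substituent is a second benzene ring with a nitro group meta to the link between the two rings. C9 carries the exocyclic carbonyl oxygen and is bonded to O6 and S5 within the ring. S5 and N2 are bonded to each other and carry no further group.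

Two bonds break: C3-O6 and S5-C9. The product side has no new link between atoms that were unbonded in the reactant. The ring opens at these two places, and two molecules stand on the product side. One is carbon dioxide, in which C9 lies between O6 and its carbonyl oxygen, and C9-O6 rises to a double bond. The other is the nitrile sulfide, with the aryl group on C3 and a chain of C3, N2 and S5. C3-N2, a ring bond in the reactant, is drawn as a triple bond in this product. N2 bears a formal positive charge, and S5, terminal and bonded to N2 alone, bears a formal negative charge.

The geometries come from B3LYP-D3(BJ)/def2-SVP and stay the same at both levels; electronic energies in the gas phase are used throughout; by reaction energy is meant the difference between the separate, relaxed molecules of the two sides. This step's reaction energy is 9.8 kcal/mol at B3LYP/def2-SVP and 14.6 kcal/mol at B3LYP-D3(BJ)/def2-SVP; the shift is +4.8 kcal/mol. Over 261 counted steps of this class, the median shift is +4.8 kcal/mol and eight of ten fall between +4.5 kcal/mol and +5.3 kcal/mol; this step, one of those counted, lies inside that span. For a further step in this class, the reaction energy at B3LYP-D3(BJ)/def2-SVP is estimated as the one at B3LYP/def2-SVP plus 4.8 kcal/mol, usually to within 0.5 kcal/mol (how far the span above reaches from its median); that margin is on the change of level alone. Worked on this step, 9.8 kcal/mol plus 4.8 kcal/mol makes 14.6 kcal/mol: the value at B3LYP-D3(BJ)/def2-SVP, to the tenth.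

How often such an estimate holds was counted on some computed cases of the class; for further cases it may hold less often.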